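Look at what is drawn before you touch any energy. Here is the first reaction: `C1COC([CH2:2][OH:9])O1.C1CC1[N:5]=[CH2:8]>>C1COC([CH:2]=[O:9])O1.C1CC1[NH:5][CH3:8]`. On the left you have an alcohol: C2 carries O9, with H9 on that oxygen, and also H2 and a 1,3-dioxolan-2-yl group. Beside it stands an imine, with a cyclopropyl ring on N5 and a methylene end at C8. Now replace the 1,3-dioxolan-2-yl group by a 4-bromophenyl group and you get the second alcohol, `Brc1ccc([CH2:2][OH:9])cc1`, facing the same imine.

Where does the change sit? Right on a reacting atom: C2 is the carbon from which H2 departs, with H2-C2 breaking. Read the rest off the drawing as well. O9-H9 breaks, H2-C8 forms and H9-N5 forms. C2-O9 rises to a double bond, and C8-N5 drops to a single bond. You now have three questions in front of you. What does the swap do to the barrier? What do you find at each transition state, bond by bond? And where does each reaction end?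

Take the barrier. What follows is electronic energy at ωB97M-V/def2-TZVP on geometries from B3LYP-D3(BJ)/def2-SVP in the gas phase, with each barrier counted from the separated molecules, wherever nothing else is named. In the calculation, going from the 1,3-dioxolan-2-yl member to the 4-bromophenyl member lowers the barrier in electronic energy above the separated molecules at ωB97M-V/def2-TZVP//B3LYP-D3(BJ)/def2-SVP in the gas phase by 2.0 kcal/mol, from 29.7 kcal/mol to 27.7 kcal/mol.

Now open up each transition state. By bond order is meant the Wiberg bond order in the IAO basis, by charge the IAO charge, at B3LYP-D3(BJ)/def2-SVP. The transition state is central in both members. The two members are about the same in the mean share of their change in bond order that the four forming and breaking bonds have made, the charge on H2, the charge on H9, the charge on C8 and the charge on N5, all at the transition state.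

Start at the carbon that bears the changed group. How does H2-C2 stand against H2-C8, the new bond to the hydrogen it is giving up? At the transition state of the 1,3-dioxolan-2-yl member, H2-C2 and H2-C8 are about equally far along, and at the transition state of the 4-bromophenyl member, H2-C2 and H2-C8 are about equally far along. Stay with H2-C2 and bring in H9-N5, the new bond to the other hydrogen. At the transition state of the 1,3-dioxolan-2-yl member, H9-N5 is further along than H2-C2, and at the transition state of the 4-bromophenyl member, H2-C2 is less advanced than H9-N5.

What about that other hydrogen, H9, between oxygen and nitrogen? O9-H9 and H9-N5 are about equally far along at the transition state of the 1,3-dioxolan-2-yl member, and O9-H9 and H9-N5 are about equally far along at the transition state of the 4-bromophenyl member. And how does O9-H9 compare with H2-C2? O9-H9 is further along than H2-C2 at the transition state of the 1,3-dioxolan-2-yl member, and at the transition state of the 4-bromophenyl member, H2-C2 is less advanced than O9-H9.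

How evenly do the bonds change, then, in each member? The synchronicity at the transition state of the 4-bromophenyl member, 0.88, is larger than that at the transition state of the 1,3-dioxolan-2-yl member, 0.81.

What about the charges on the two atoms of the new carbonyl group? Look at C2, the atom that carries the changed group: the charge on C2 at the transition state of the 1,3-dioxolan-2-yl member, 0.05 e, is more negative than that at the transition state of the 4-bromophenyl member, 0.08 e. At O9 the two transition states show a charge of -0.54 e on O9 at the transition state of the 1,3-dioxolan-2-yl member and a charge of -0.52 e on O9 at the transition state of the 4-bromophenyl member.

Where does each step end? The reaction energy in electronic energy between the separate, relaxed molecules of the two sides at ωB97M-V/def2-TZVP//B3LYP-D3(BJ)/def2-SVP in the gas phase for the 1,3-dioxolan-2-yl member, -0.3 kcal/mol, is higher than that for the 4-bromophenyl member, -9.9 kcal/mol.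

Finally, put this beside the first pair of barriers: the barrier in electronic energy above the separated molecules at B3LYP-D3(BJ)/def2-SVP in the gas phase for the 4-bromophenyl member, 17.1 kcal/mol, is lower than that for the 1,3-dioxolan-2-yl member, 18.8 kcal/mol.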